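What could the forecaster see? The structures, the bonds that change, the level, the medium and the question put to it. What could it not see? A single number from the calculation. So let's begin where it began, with the drawing. You start from this step: `C[c:11]1[n:9][n:8][cH:4][n:5][n:6]1.CCOC(=O)/[CH:7]=[CH:3]/C>>CCOC(=O)[C@H:7]1[C@H:4]2[N:8]=[N:9][C@:11](C)([N:6]=[N:5]2)[C@@H:3]1C`. The step drawn here, read from left to right, is a Diels-Alder reaction of an azine with an alkene or allene. Partner A is `C[c:11]1[n:9][n:8][cH:4][n:5][n:6]1`, which bears C4, N5, N6, N8, N9 and C11, and partner B is `C/[CH:3]=[CH:7]/C(=O)OCC`, which bears C3 and C7.

Read the labels with me. Partner A is a ring that runs C11, N9, N8, C4, N5, N6 and back to C11, with a methyl group on C11 and a hydrogen on C4. Partner B carries a methyl group on C3 and the ester group on C7. Two bonds form: C11-C3 and C4-C7. C3-C7 drops to a single bond. N6-N5 rises to a double bond, and so does N9-N8. In the drawn product, C4 and C11 are joined through three bridges: N8 and N9, N5 and N6, and C7 and C3.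

Now put yourself in the forecaster's place. How hard should this step be? The forecaster reasoned that the ring of partner A would serve as an electron-poor diene and would prefer an electron-rich partner. It thought that the ester group would deactivate the double bond of partner B. That mismatch in polarity should push the barrier up.

What about the two new bonds? The forecaster reasoned that C11-C3 would bring two substituted carbons together and that this bond should be the longer one. It expected C4-C7 to be the shorter bond, because it mistook the ester-bearing carbon for the one most willing to accept bonding, though the ester makes the far carbon, C3, the electron-accepting end of the alkene. The forecaster pictured a transition state in the central region of the path, with both distances still above their final lengths.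

Now open the calculation, and take the bonds one at a time. At the saddle point the optimised structure has C11-C3 at 2.16 Å at the transition state, and the path ends with C11-C3 at 1.57 Å at the product end of the path. The blind forecast of 2.40 Å for C11-C3 at the transition state turned out 0.24 Å too long. The other new bond stands at C4-C7 at 2.08 Å, and the path closes with C4-C7 at 1.56 Å at the product end of the path. The blind forecast of 2.15 Å for C4-C7 at the transition state turned out 0.07 Å too long, which counts as a hit. Set the two side by side: C4-C7 at the transition state, 2.08 Å, is shorter than C11-C3, 2.16 Å.

Now fix the terms for the next step: the charges are IAO charges and the bond orders are of Wiberg's kind, in the IAO basis, at B3LYP-D3(BJ)/def2-SVP. The saddle point carries a C11-C3 bond order of 0.37 at the transition state and a C4-C7 bond order of 0.41. Inside the old frameworks you find a C3-C7 bond order of 1.41, alongside an N6-N5 bond order of 1.61 and an N9-N8 bond order of 1.63. How far have the new bonds come? C11-C3 has covered 41% of the way to its product bond order, and C4-C7 has covered 44% of the way to its product bond order. On average the two forming bonds stand at 42% of their change in bond order. The blind forecast that the transition state would be central holds: this is a central transition state. The path runs in one stage.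

Next we turn to energies. For those to come, the level is ωB97M-V/def2-TZVP//B3LYP-D3(BJ)/def2-SVP in the gas phase, the energies are given in electronic energy and a barrier is counted from the complex of the two partners, unless something else is named. What passes between the partners at the saddle point? Partner A has taken up 0.11 e of charge at the transition state, and partner B has given up 0.11 e of charge at the transition state. On the frontier orbitals, the gap from the HOMO of partner B to the LUMO of partner A at B3LYP-D3(BJ)/def2-SVP, 4.4 eV, is smaller than the gap from the HOMO of partner A to the LUMO of partner B at B3LYP-D3(BJ)/def2-SVP, 5.4 eV.

And what does it cost to bend the two molecules into this shape? The electronic distortion energy of partner A at B3LYP-D3(BJ)/def2-SVP in the gas phase, 23.0 kcal/mol, is larger than that of partner B, 13.2 kcal/mol. Then comes an electronic interaction energy of -25.6 kcal/mol between the two distorted partners at the transition state at B3LYP-D3(BJ)/def2-SVP in the gas phase.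

So how high is the climb from the complex? One set of structures, the saddle point and the minima on both sides as optimised at B3LYP-D3(BJ)/def2-SVP, gives a barrier in electronic energy above the complex of the two partners in the gas phase of 22.2 kcal/mol at B3LYP-D3(BJ)/def2-SVP, 23.8 kcal/mol at B3LYP-D3(BJ)/def2-TZVP, 20.1 kcal/mol at M06-2X/6-31G(d), 22.2 kcal/mol at M06-2X/def2-TZVP and 23.1 kcal/mol at ωB97M-V/def2-TZVP. The blind forecast of 29.0 kcal/mol for the barrier in electronic energy above the complex of the two partners at ωB97M-V/def2-TZVP//B3LYP-D3(BJ)/def2-SVP in the gas phase turned out 5.9 kcal/mol too high.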